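`CC(C)([N+](=O)[O-])[C:7]#[CH:9].C[B:1](C)[Cl:6]`

Let us stand at the board and read the groups. C9 is the alkyne end, with a hydrogen on it; its neighbour C7 bears a carbon that holds two methyl groups and a nitro group. B1 carries two methyl groups and Cl6. As drawn, the step is `CC(C)([N+](=O)[O-])[C:7]#[CH:9].C[B:1](C)[Cl:6]>>CC(C)([N+](=O)[O-])/[C:7](=[CH:9]/[B:1](C)C)[Cl:6]`. The step drawn here, read from left to right, is a haloboration of an alkyne, boron and the halogen adding to one side over four centres. On the right, C9-B1 is a new bond, C7-Cl6 is a new bond, and B1-Cl6 is lost. C9-C7 is drawn triple on the left and double on the right.

How high is the climb to the saddle point? From which starting point do we count it? And how far does the number move when we change the method or the medium?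

We need a convention before any number: unless something else is named, barriers are counted from the separated molecules and given in electronic energy, in the gas phase, at ωB97M-V/def2-TZVP//B3LYP-D3(BJ)/def2-SVP. With that, the calculation gives a barrier of 16.8 kcal/mol at ωB97M-V/def2-TZVP//B3LYP-D3(BJ)/def2-SVP in the gas phase, in electronic energy, above the separated molecules. The two partners also meet in a complex at the reactant end of the path, and that minimum is a starting point of its own. The climb out of it comes to a barrier of 21.9 kcal/mol at ωB97M-V/def2-TZVP//B3LYP-D3(BJ)/def2-SVP in the gas phase, in electronic energy, above the complex of the two partners. How far apart do the two zeros lie on the level of the geometries? Counted from the complex of the two partners the barrier in electronic energy at B3LYP-D3(BJ)/def2-SVP in the gas phase is 7.3 kcal/mol higher than counted from the separated molecules. The depth of the complex is no sharp number here: in a double-zeta basis close partners borrow each other's basis functions, and that lowers both the complex and the transition state by a few kcal/mol against the separated molecules.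

Next we hold the structures still and change only the method. Level after level on the same structures (the saddle point and the minima on both sides, from B3LYP-D3(BJ)/def2-SVP), the barrier in electronic energy above the separated molecules in the gas phase reads 12.4 kcal/mol at B3LYP-D3(BJ)/def2-SVP, 12.3 kcal/mol at B3LYP-D3(BJ)/6-31G(d), 16.2 kcal/mol at M06-2X/6-31G(d), 13.1 kcal/mol at PBE0-D3(BJ)/def2-TZVP and 16.8 kcal/mol at ωB97M-V/def2-TZVP. How does each compare with the level that made the geometries? For the first, in electronic energy in the gas phase, the change from B3LYP-D3(BJ)/def2-SVP to B3LYP-D3(BJ)/6-31G(d)//B3LYP-D3(BJ)/def2-SVP moves the barrier, counted from the separated molecules, by 0.1 kcal/mol: the two values count as about the same. For the second, in electronic energy in the gas phase, the change from B3LYP-D3(BJ)/def2-SVP to M06-2X/6-31G(d)//B3LYP-D3(BJ)/def2-SVP raises the barrier, counted from the separated molecules, by 3.8 kcal/mol. For the third, in electronic energy in the gas phase, the change from B3LYP-D3(BJ)/def2-SVP to PBE0-D3(BJ)/def2-TZVP//B3LYP-D3(BJ)/def2-SVP moves the barrier, counted from the separated molecules, by 0.7 kcal/mol: the two values count as about the same.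

Last comes the medium: what does a continuum around the molecules do to the barrier? One solvent comes in two models: going from the gas phase to a conductor-like polarizable continuum model of acetonitrile at B3LYP-D3(BJ)/def2-SVP, in electronic energy, lowers the barrier, counted from the separated molecules, by 1.4 kcal/mol; going from the gas phase to the SMD (solvation model based on density) continuum model of acetonitrile at B3LYP-D3(BJ)/def2-SVP, in electronic energy, lowers the barrier, counted from the separated molecules, by 1.9 kcal/mol. The other solvent also comes in two models: going from the gas phase to a conductor-like polarizable continuum model of toluene at B3LYP-D3(BJ)/def2-SVP, in electronic energy, moves the barrier, counted from the separated molecules, by 0.6 kcal/mol: the two values count as about the same; going from the gas phase to the SMD (solvation model based on density) continuum model of toluene at B3LYP-D3(BJ)/def2-SVP, in electronic energy, moves the barrier, counted from the separated molecules, by 0.7 kcal/mol: the two values count as about the same.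

Where does the step lead? The calculation finds a reaction energy of -9.7 kcal/mol at B3LYP-D3(BJ)/def2-SVP in the gas phase, in electronic energy, between the minima at the two ends of the path. The step ends with a reaction energy of -8.7 kcal/mol at ωB97M-V/def2-TZVP//B3LYP-D3(BJ)/def2-SVP in the gas phase, in electronic energy, between the minima at the two ends of the path.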